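How far along its path does the saddle point of this step lie, and does the step go with others of its class?

Good question, so let us take it slowly. Begin at the reactant end of the path, before any bond has started to change. One molecule stands there, `CC(C)CC(=O)N=[N+]=[N-]`, an acyl azide. The whole change, with labels on the reacting atoms, is `CC(C)[CH2:3][C:1](=O)[N:7]=[N+:5]=[N-:9]>>CC(C)[CH2:3][N:7]=[C:1]=O.[N:5]#[N:9]`. As drawn, from left to right, this step is a Curtius rearrangement.

Walk along the reactant from its left end. An isopropyl group sits on the methylene carbon C3. C3 is bonded to the carbonyl carbon C1, which carries the carbonyl oxygen. C1 is also bonded to N7, the nitrogen at the near end of the azide chain. That chain runs on through N5, with a formal positive charge, to N9, with a formal negative charge. N7 has just two neighbours as drawn, C1 and N5.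

Now look at the other side of the arrow. Two molecules stand there: `CC(C)[CH2:3][N:7]=[C:1]=O`, an isocyanate, and `[N:5]#[N:9]`, dinitrogen. In the isocyanate, C3 is bonded to N7 and no longer to C1. C3-N7 is the new bond, and C3-C1 breaks. C3 carries its isopropyl group and its two hydrogens along, and none of these bonds is touched. N7-N5 breaks as well, and N5 and N9 leave as dinitrogen. C1-N7 rises to a double bond. N5-N9 rises to a triple bond. C1 keeps its oxygen and ends up with a double bond on each side, one to N7 and one to that oxygen. Neither product carries a formal charge as drawn. Counting the changes between the two ends of the path, one bond forms, two break, and two rise in order, all in the same step.

At B3LYP-D3(BJ)/def2-SVP in the gas phase: electronic energies, counted from the minimum at the reactant end of the path; a bond's progress is the share made of its change in Wiberg bond order between the path's two ends. The barrier comes to 35.5 kcal/mol, the reaction energy to -45.7 kcal/mol. The saddle point has C3-N7 at 2.18 Å (bond order 0.17), C3-C1 at 1.59 Å (bond order 0.78) and N7-N5 at 1.81 Å (bond order 0.46). On the mean the three forming and breaking bonds have come 35% of their way at the saddle point; the 165 steps of its class computed alike show a median of 35%, eight of ten between 33% and 36%: this step lies at that median. Up to a reaction energy of -47.7 kcal/mol, their median, these steps make up the more downhill half, with saddle points at a median of 35%; the other half at 35%: within a point of each other: in this class the two halves do not part; this step is of the less downhill half. Three classes computed alike, in the order of their median reaction energies, each with that median and with the median of how far the bonds have come at its saddle points: this step's own class, 165 steps: -47.7 kcal/mol, 35%; 434 steps of the kind a 1,3-dipolar cycloaddition of an azide to an alkene: -21.0 kcal/mol, 35%; 210 steps of the kind a Diels-Alder reaction of an azine with an alkene: -7.0 kcal/mol, 42%. Within 2 points of the median of this step's class: there lie eight of ten or more of its steps, and so much a next step of the class has to allow for. On the same geometries the more reliable ωB97M-V/def2-TZVP gives this step a barrier of 26.9 kcal/mol and a reaction energy of -53.3 kcal/mol. At ωB97M-V/def2-TZVP the median reaction energy for this step's class would be about -56 kcal/mol in place of -47.7 kcal/mol. At ωB97M-V/def2-TZVP the median reaction energy for the Diels-Alder reaction of an azine with an alkene would be about -13 kcal/mol in place of -7.0 kcal/mol.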